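Let us begin at the board with the aldehyde, `[O:2]=[CH:6]Cc1ccncc1`. Its carbonyl carbon C6 carries one hydrogen and a methylene arm that runs to the pyridine ring, and its oxygen O2 carries nothing further. Opposite it we draw the diene of the formyl member, `O=C[C:8]([CH:7]=[CH2:3])=[CH2:1]`. Reading along that chain, C1 is a methylene end bonded to C8, C8 is bonded to C7, and C7 is bonded to the other methylene end, C3. The formyl group sits on C8, an inner carbon of the diene, which stands next to the reacting end C1 and two bonds from the reacting end C3.

The whole change for this member, as drawn, is `O=C[C:8]([CH:7]=[CH2:3])=[CH2:1].c1cc(C[CH:6]=[O:2])ccn1>>O=C[C:8]1=[CH:7][CH2:3][O:2][C@@H:6](Cc2ccncc2)[CH2:1]1`. Two bonds form, C1-C6 and C3-O2. C6-O2 drops to a single bond, C8-C7 rises to a double bond, and C1-C8 and C7-C3 drop to single bonds. The drawn product ring has six atoms: C1, C8, C7, C3, O2 and C6.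

All four members share this change, and the group on C8 is what we vary. Beside the formyl member we write the fluoro member, `[CH2:3]=[CH:7][C:8](=[CH2:1])F`, the trifluoromethyl member, `[CH2:3]=[CH:7][C:8](=[CH2:1])C(F)(F)F`, and the chloro member, `[CH2:3]=[CH:7][C:8](=[CH2:1])Cl`. We can sort them by the atom bonded to C8. The fluoro and chloro members put a halogen atom there, while the formyl and trifluoromethyl members put a carbon there. In every member the group stays on C8, outside the new ring.

What would a forecaster make of this from the structures alone? The forecaster reasoned that the carbonyl carbon C6 would be the electrophile and that the diene would attack through its filled pi system. The forecaster reasoned that a group on C8 feeding density toward C1 should bring the barrier down. The forecaster expected the lowest barrier for the chloro member because chlorine should withdraw more mildly. The fluoro member should sit a little higher, since fluorine was thought to pull harder through the sigma framework. The trifluoromethyl group should withdraw with no donation to offset it, and the forecaster expected a further climb in the barrier. The formyl group should drain the pi system directly, and the forecaster judged that this member would have the highest barrier of the four.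

Now we turn to the calculation, with one convention on the board: unless the sentence names something else, read every energy as electronic energy at ωB97M-V/def2-TZVP on geometries from B3LYP-D3(BJ)/def2-SVP in the gas phase and every barrier as measured from the separated molecules. The members are compared by their exo transition states, and the endo ones are left out. The blind forecast that the barriers would rise in the order the chloro member, the fluoro member, the trifluoromethyl member and the formyl member stays open: the calculation does not settle it: in rising order of the barrier in electronic energy above the separated molecules at ωB97M-V/def2-TZVP//B3LYP-D3(BJ)/def2-SVP in the gas phase: the fluoro member, 22.8 kcal/mol, and the chloro member, 22.9 kcal/mol, and the formyl member, 23.1 kcal/mol, and the trifluoromethyl member, 23.6 kcal/mol, about the same. The spread across the members comes to a range of 0.8 kcal/mol between the lowest and the highest value of the barrier in electronic energy above the separated molecules at ωB97M-V/def2-TZVP//B3LYP-D3(BJ)/def2-SVP in the gas phase in the series. Written beside it is a range of 0.1 kcal/mol between the lowest and the highest value of the barrier in electronic energy above the separated molecules at B3LYP-D3(BJ)/def2-SVP in the gas phase in the series.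

Next we ask about the reaction energy, taking one quantity at a time. In rising order of the reaction energy in electronic energy between the separate, relaxed molecules of the two sides at ωB97M-V/def2-TZVP//B3LYP-D3(BJ)/def2-SVP in the gas phase: the formyl member, -33.3 kcal/mol, and the trifluoromethyl member, -32.3 kcal/mol, about the same; the chloro member, -30.2 kcal/mol; the fluoro member, -29.0 kcal/mol.

Now we go to the saddle point and look at the new carbon-carbon bond. In rising order of the length of C1-C6 at the transition state: the chloro member, 2.02 Å, and the fluoro member, 2.02 Å, about the same; the formyl member, 2.06 Å, and the trifluoromethyl member, 2.07 Å, about the same. At the oxygen end we have a C3-O2 distance of 2.08 Å at the transition state of the chloro member and a C3-O2 distance of 2.07 Å at the transition state of the fluoro member. The remaining two members have a C3-O2 distance of 2.07 Å at the transition state of the formyl member and a C3-O2 distance of 2.04 Å at the transition state of the trifluoromethyl member.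

How far has each new bond come? We fix the meaning of the term here: bond orders are Wiberg bond orders in the IAO basis, at B3LYP-D3(BJ)/def2-SVP. We take the two halogen members in turn. C1-C6 has made 49% of its change in bond order at the transition state of the chloro member, and C3-O2 has made 33% of its change in bond order. C1-C6 has made 50% of its change in bond order at the transition state of the fluoro member, and C3-O2 has made 34% of its change in bond order. At the transition state of the chloro member, C1-C6 is further along than C3-O2, and at the transition state of the fluoro member, C1-C6 is further along than C3-O2. Then come the two members with a carbon on C8. C1-C6 has made 45% of its change in bond order at the transition state of the trifluoromethyl member, and C3-O2 has made 36% of its change in bond order. C1-C6 has made 46% of its change in bond order at the transition state of the formyl member, and C3-O2 has made 34% of its change in bond order. Stepping back from the single bonds to the saddle point as a whole, the transition state is central in all four members.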